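`[BH3-:8][NH3+:6].FC(F)[C:2](c1ccccc1Cl)=[O:5]>>[BH2:8][NH2:6].FC(F)[C@H:2](c1ccccc1Cl)[OH:5]`

`[BH3-:8][NH3+:6].CC(C)C[C:2](C(F)F)=[O:5]>>[BH2:8][NH2:6].CC(C)C[C@@H:2](C(F)F)[OH:5]`

The two reactions shown share their class: either one, taken from left to right as drawn, is a transfer of two hydrogens from an amine borane to a carbonyl group.

A single change separates the two reactions: the 2-chlorophenyl member has a 2-chlorophenyl group on C2 where the isobutyl member has an isobutyl group. On the left-hand side of each reaction stand two molecules: the amine borane, in which B8 is bonded to N6 and carries H8 while N6 carries H6, and a ketone, in which C2 is doubly bonded to O5 and also bears a difluoromethyl group. The right-hand side again holds two molecules: a boron-nitrogen compound with two hydrogens on each of B8 and N6, and a secondary alcohol. In both members, the right-hand side has two bonds that the left-hand side lacks, H6-O5 and H8-C2. Two bonds of the left-hand side are gone, H6-N6 and B8-H8, and C2-O5 drops to a single bond. The changed group stands directly on C2 on each side, an atom whose bonds change: on the left it is attached to the carbonyl carbon, on the right to the carbon that bears H8 and the hydroxyl oxygen O5. The chlorine of the 2-chlorophenyl member stands on the ring carbon adjacent to the one bonded to C2.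

What is compared throughout is the reaction energy at B3LYP-D3(BJ)/def2-SVP in the gas phase; reactants and products keep the structures optimised at B3LYP-D3(BJ)/def2-SVP, where their harmonic frequencies are computed as well; lower means more negative or less positive, and a lower member is named only where the two differ by more than 1.0 kcal/mol; either member's reaction energy is a difference between the separate, relaxed molecules of the two sides: right-hand side less left-hand side; each free energy is that of ideal gases at 1 atm and 298.15 K.

In electronic energy, -27.6 kcal/mol is computed as the reaction energy of the 2-chlorophenyl member, -24.4 kcal/mol as that of the isobutyl member: a difference of 3.2 kcal/mol, and the 2-chlorophenyl member lies lower.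

Taken in free energy, the reaction energy is -25.8 kcal/mol in the 2-chlorophenyl member's case and -22.0 kcal/mol in the isobutyl member's: the 2-chlorophenyl member is lower in reaction energy by 3.8 kcal/mol.

On paper, the isobutyl member's reaction forwards and the 2-chlorophenyl member's backwards add up to an exchange, whose energy is the isobutyl member's reaction energy less the 2-chlorophenyl member's.

The step from electronic energy to free energy changes the reaction energy of the 2-chlorophenyl member by +1.8 kcal/mol and that of the isobutyl member by +2.4 kcal/mol; the difference was +3.2 kcal/mol and becomes +3.8 kcal/mol: a change of 0.6 kcal/mol.

The count for this class covers 271 pairs built from 249 reactions: by size, reaction energies shift by 2.0 kcal/mol in the median and differences change by 0.4 kcal/mol; eight in ten differences change by no more than 0.8 kcal/mol; of 198 pairs with a lower member in electronic energy, that member is still the lower in free energy in 184, the other one in none, and the call is too close in 14; this pair is part of that count.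

If the pair is a new one of this class, take the difference as it stands in electronic energy and use that value in free energy: eight pairs out of ten stay within 0.8 kcal/mol; the lower member stays the lower in 184 of 198 pairs that can be ranked; one reaction energy alone shifts by 2.0 kcal/mol in the median, at least double the 0.4 kcal/mol of a difference; what is measured is the change of the kind of energy, not the error of the harmonic treatment.

This pair's own difference changes by 0.6 kcal/mol between the two settings, within the rule's 0.8 kcal/mol; the 2-chlorophenyl member stays the lower member, in electronic energy and in free energy.

How often such an estimate holds was counted on some computed cases of the class; for further cases it may hold less often.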